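Two carbons flank a nitrogen that carries a hydroxyl group in the reactant of `O[N:6]([CH:10]=[O:9])[C:1](O)([OH:4])[CH3:5]>>O[N:6]([CH:10]([OH:9])[CH3:5])[C:1](O)=[O:4]`: on one side of N6 stands C10, a formyl carbon bearing the carbonyl oxygen O9 and one hydrogen, and on the other stands C1, a saturated carbon bearing the methyl group C5, the hydroxyl group O4-H4 and a second hydroxyl group. This step is classed by the bonds that change in it: a carbon-carbon bond forms, a hydrogen-oxygen bond forms, a carbon-carbon bond breaks, a hydrogen-oxygen bond breaks, a carbon-oxygen single bond becomes a double bond and a carbon-oxygen double bond becomes a single bond; the other members are steps that start from one molecule, taken from two public data sets and computed anew, that share this pattern. The sorting looks at the changing bonds and at which of them share an atom, at nothing beyond in the molecule; the members hold up to 10 non-hydrogen atoms. The methyl carbon C5 changes partner: C5-C1 breaks, and C10-C5 forms. Hydrogen H4 changes partner as well: O4-H4 breaks, and O9-H4 forms. C1-O4 rises to a double bond, and C10-O9 drops to a single bond. At the saddle point, six of the seven named atoms form a ring and the other lies outside it. The new bonds in the product, `[CH3:5][CH:10]([OH:9])[N:6](O)[C:1](=[O:4])O`, leave C10 bearing the methyl group C5, the hydroxyl group O9-H4 and its one hydrogen, while C1 now bears the carbonyl oxygen O4 and the other hydroxyl group. The geometries come from B3LYP-D3(BJ)/def2-SVP; the barriers, electronic energies in the gas phase, count from the minimum at the reactant end of the path. This step's barrier reads 80.9 kcal/mol at M06-2X/def2-TZVP and 80.1 kcal/mol at ωB97M-V/def2-TZVP, a move by -0.8 kcal/mol. Of its class 178 steps are computed alike: for them that move has a median of +0.4 kcal/mol, and eight of ten lie between -0.5 kcal/mol and +2.2 kcal/mol: this step lies under the lower end of that span. In the median the class hardly moves, by +0.4 kcal/mol: what matters is the allowance; for a next step of this class computed alike, add the class's median to its barrier at M06-2X/def2-TZVP and allow 1.8 kcal/mol either way for the barrier at ωB97M-V/def2-TZVP: of the steps counted, eight of ten or more bear that out. With nothing added this step's barriers at M06-2X/def2-TZVP and at ωB97M-V/def2-TZVP lie 0.8 kcal/mol apart; the class's median added gives a sum of 81.3 kcal/mol, 1.2 kcal/mol away: within the allowance; here the barrier at M06-2X/def2-TZVP taken as it is lies nearer than the sum; the allowance is the greater distance from the median to an end of the span, so a step past the end nearer the median may still lie within it. This step belongs to the 178 steps counted.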